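Here is the reaction on the board for the methyl member: `C[C:9]([CH:3]=[CH2:8])=[CH2:4].N#C[C:1](C#N)=[CH2:5]>>C[C:9]1=[CH:3][CH2:8][CH2:5][C:1](C#N)(C#N)[CH2:4]1`. Two cyano groups sit on C1, and C5 beside it is a bare methylene end. On the other partner, the diene `[CH2:8]=[CH:3][C:9](=[CH2:4])C`, the two methylene ends are C4 and C8. C4-C1 and C8-C5 form, a six-membered ring closes, and C3-C9 rises to a double bond, while C4-C9, C3-C8 and C1-C5 drop to single bonds. The one change lies on C9: its methyl group gives way to a bromine in the diene `[CH2:8]=[CH:3][C:9](=[CH2:4])Br`. C9 gains no new bond itself, and it is bonded to C4, a carbon that does.

What do the structures alone lead one to expect? The forecaster reasoned that the barrier would depend on how well the filled orbital of the diene donates into the empty orbital of the dienophile. It thought the two cyano groups would pull that empty orbital very low. A methyl group on C9 should raise the filled orbital and push density toward C4, the carbon bound for C1. Bromine should pull density out of the diene, and its lone pairs would give back only weakly. The forecaster expected the methyl member to have the lower barrier, and it guessed a size for the gap.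

The setting, unless another is named: electronic energy, ωB97M-V/def2-TZVP//B3LYP-D3(BJ)/def2-SVP, the gas phase, with a barrier measured from the separated molecules. The blind forecast that the methyl member would have the lower barrier holds: the barrier in electronic energy above the separated molecules at ωB97M-V/def2-TZVP//B3LYP-D3(BJ)/def2-SVP in the gas phase for the methyl member, 13.7 kcal/mol, is lower than that for the bromo member, 16.0 kcal/mol. The barrier in electronic energy above the separated molecules at ωB97M-V/def2-TZVP//B3LYP-D3(BJ)/def2-SVP in the gas phase of the bromo member lies 2.3 kcal/mol above that of the methyl member. As for the size of that gap, the blind forecast of 1.5 kcal/mol for the gap by which the methyl member would lie below the other, both barriers taken in electronic energy above the separated molecules at ωB97M-V/def2-TZVP//B3LYP-D3(BJ)/def2-SVP in the gas phase, came out 0.8 kcal/mol too small, which counts as a hit.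

Now we put the two saddle points side by side. For reading them, the charges are IAO charges and the bond orders are of Wiberg's kind, in the IAO basis, at B3LYP-D3(BJ)/def2-SVP. The group on C9 stands next to C4, and the bond to ask about now is C4-C1. In the calculation, C4-C1 at the transition state of the methyl member, 2.65 Å, is longer than that bond at the transition state of the bromo member, 2.61 Å. Across the opposite end of the diene and the reacting carbons, the two members are about the same in the C8-C5 distance, the charge on C8, the charge on C4, the charge on C5 and the charge on C1, all at the transition state.

Inside each member we set the two new bonds against each other. C8-C5 at the transition state of the methyl member, 2.02 Å, is shorter than C4-C1, 2.65 Å, and C4-C1 at the transition state of the bromo member, 2.61 Å, is longer than C8-C5, 2.03 Å. Read as progress, at the transition state of the methyl member, C8-C5 is further along than C4-C1, and C8-C5 is further along than C4-C1 at the transition state of the bromo member. On the position along the path, the transition state is early in both members.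

At the end of the step, the reaction energy in electronic energy between the separate, relaxed molecules of the two sides at ωB97M-V/def2-TZVP//B3LYP-D3(BJ)/def2-SVP in the gas phase for the methyl member, -48.6 kcal/mol, and that for the bromo member, -47.6 kcal/mol, are about the same. We close with the other pair of barriers on the board: the barrier in electronic energy above the separated molecules at B3LYP-D3(BJ)/def2-SVP in the gas phase for the methyl member, 6.4 kcal/mol, is lower than that for the bromo member, 9.0 kcal/mol.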